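Here is the reaction on the board, so keep your eye on the labels: `C[c:7]1[n:8][cH:5][cH:6][n:11][n:10]1.COC(=O)[C:9](CO)=[CH2:4]>>COC(=O)[C@:9]1(CO)[C@:7]2(C)[N:8]=[CH:5][C@@H:6]([N:11]=[N:10]2)[CH2:4]1`. Two bonds have to be made, C7-C9 and C6-C4, and the list of bonds to be broken outright is empty. What do you see on the left? One partner is a six-membered ring of three nitrogens, N8, N10 and N11, and three carbons, C5, C6 and C7. C7 carries a methyl group, N10 and N11 are bonded to each other, N11 is bonded to C6, and N10 is bonded to C7. The other partner has a double bond between C9 and C4: C9 carries the ester group and a hydroxymethyl group, and C4 is a methylene end.

Which ring atoms take the new bonds? C7 and C6, and if you count around the ring you find two atoms between them on either side. What happens to the bonds that stay? C9-C4 drops to a single bond. In the ring, C7-N8, C7-N10, N11-C6 and C5-C6 drop to single bonds, while N10-N11 and N8-C5 rise to double bonds. Now draw the product: C7 and C6 are the bridgeheads of a bicycle, joined by three bridges, N8 and C5, N10 and N11, C9 and C4.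

As drawn, from left to right, this step is a Diels-Alder reaction of an azine with an alkene.

You need two conventions from here on. Unless something else is named, an energy here is an electronic energy at B3LYP-D3(BJ)/def2-SVP in the gas phase, and a barrier is counted from the complex of the two partners. Charges are IAO charges and bond orders are Wiberg bond orders in the IAO basis.

Now walk the path from the reactant end. Where does the transition state lie? The two forming bonds have made 43% of their change in bond order at the transition state, on average: by that measure (under 40% early, over 60% late) it is central; where it lies on the way, in per cent of the stretch, is another measure. Take C7-C9 and C6-C4 at the transition state: at 48% of the stretch of the path in which the bonds change the electronic energy at B3LYP-D3(BJ)/def2-SVP in the gas phase is 23.7 kcal/mol above the complex of the two partners, with C7-C9 at 2.38 Å (bond order 0.28), C6-C4 at 1.94 Å (0.51).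

How high is the barrier? The calculation puts the climb at a 23.7 kcal/mol barrier in electronic energy above the complex of the two partners at B3LYP-D3(BJ)/def2-SVP in the gas phase. Beside it stands a 26.2 kcal/mol barrier in electronic energy above the complex of the two partners at ωB97M-V/def2-TZVP//B3LYP-D3(BJ)/def2-SVP in the gas phase.

The path has a single stage.

Where do C7-C9 and C6-C4 stand at the close of the stretch in which they change? At 100% of the stretch of the path in which the bonds change the electronic energy at B3LYP-D3(BJ)/def2-SVP in the gas phase is 4.4 kcal/mol above the complex of the two partners, with C7-C9 at 1.75 Å (bond order 0.81), C6-C4 at 1.57 Å (0.93). At 100% of that stretch the path is not yet at its end: the energy there lies 3.9 kcal/mol above the minimum at the product end of the path. The calculation finds a reaction energy of 0.5 kcal/mol in electronic energy between the minima at the two ends of the path at B3LYP-D3(BJ)/def2-SVP in the gas phase. For steps of this kind the more reliable ωB97M-V/def2-TZVP puts the reaction energy about 6 kcal/mol lower than B3LYP-D3(BJ)/def2-SVP does, which would make it about -6 kcal/mol for this step. In electronic energy the step is therefore downhill, not uphill.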